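I start with the structures. The reactant is `O=[C:2](O)[CH2:7][NH:5]/[CH:4]=[CH:6]/O`. C2 is the carbon of a carboxylic acid group. It hangs on C7, a methylene carbon. C7 is bonded to N5, which carries one hydrogen. N5 is bonded to C4, and C4 is drawn with a double bond to C6. C6 carries a hydroxyl group.

Now the product, `O=[C:2](O)[C@@H:6](O)/[CH:4]=[NH+:5]/[CH2-:7]`. The acid carbon C2 sits on C6. C6 keeps its hydroxyl group and has become a stereocentre. C7 is left as a terminal methylene with a formal negative charge. N5 carries a formal positive charge and is drawn with a double bond to C4.

I commit to the bond changes. C7-C2 breaks. C2-C6 forms. The whole acid group moves from one end of the chain C7, N5, C4, C6 to the other end. In the drawing, C6-C4 drops to a single bond. A neutral chain becomes a chain with two formal charges on neighbouring atoms.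

The saddle point and the minima on both sides of it were optimised at B3LYP-D3(BJ)/def2-SVP. Every other level is a single point on those geometries.

What is open? How high is the barrier for this migration at the geometry's own level? What do the other levels make of the same saddle point? What is the size of the dispersion term's part in the barrier?

I fix the convention before any energy: the level is B3LYP-D3(BJ)/def2-SVP in the gas phase and the energies are given in electronic energy, unless something else is named; a barrier is counted from the minimum at the reactant end of the path.

The barriers go first, and on the geometries optimised at B3LYP-D3(BJ)/def2-SVP, the saddle point's and those of the minima on both sides, the barrier in electronic energy above the minimum at the reactant end of the path in the gas phase comes to 76.0 kcal/mol at B3LYP-D3(BJ)/def2-SVP, 77.9 kcal/mol at B3LYP/def2-SVP, 81.1 kcal/mol at M06-2X/def2-TZVP and 81.5 kcal/mol at ωB97M-V/def2-TZVP.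

Next, the two ends of the path. At the geometry's own level the calculation finds a 28.9 kcal/mol reaction energy in electronic energy between the minima at the two ends of the path at B3LYP-D3(BJ)/def2-SVP in the gas phase. With the dispersion term left out there is a 29.0 kcal/mol reaction energy in electronic energy between the minima at the two ends of the path at B3LYP/def2-SVP//B3LYP-D3(BJ)/def2-SVP in the gas phase. The next level in the row yields a 32.7 kcal/mol reaction energy in electronic energy between the minima at the two ends of the path at M06-2X/def2-TZVP//B3LYP-D3(BJ)/def2-SVP in the gas phase. The remaining level returns a 33.9 kcal/mol reaction energy in electronic energy between the minima at the two ends of the path at ωB97M-V/def2-TZVP//B3LYP-D3(BJ)/def2-SVP in the gas phase.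

Now the differences against the geometry's own level, in the same order. As for dispersion, at B3LYP-D3(BJ)/def2-SVP, in electronic energy, the D3(BJ) dispersion term lowers the barrier, counted from the minimum at the reactant end of the path, by 1.9 kcal/mol. Then, going from B3LYP-D3(BJ)/def2-SVP to M06-2X/def2-TZVP//B3LYP-D3(BJ)/def2-SVP, in electronic energy in the gas phase, raises the barrier, counted from the minimum at the reactant end of the path, by 5.1 kcal/mol. Finally, going from B3LYP-D3(BJ)/def2-SVP to ωB97M-V/def2-TZVP//B3LYP-D3(BJ)/def2-SVP, in electronic energy in the gas phase, raises the barrier, counted from the minimum at the reactant end of the path, by 5.5 kcal/mol.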